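A: The bonds to be made and broken in `FC(F)(F)C1CC[C:6](=[O+:8][O-:5])CC1>>FC(F)(F)C1CC[C:6]2(CC1)[O:5][O:8]2`: C6-O5 has to form, and C6-O8 drops to a single bond.

B: Read the left side for me, then. As drawn, C6 is joined to O8 by a double bond, O8 bears the positive charge, and O5 is bonded to O8 alone and bears the negative charge.

A: On the right, C6 is bonded to both O5 and O8, the two oxygens are still bonded to each other, and neither bears a formal charge.

B: So O5 picks up C6 as a second neighbour, beside O8.

A: The rest is the same on both sides of the arrow: a carbocycle of six members carrying the trifluoromethyl group. The new ring of the product has three members.

B: The trifluoromethyl group stands three ring bonds away from C6 in either direction.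

A: As drawn, from left to right, this step is a closure of a carbonyl oxide to a dioxirane.

B: Numbers next, and they need a convention.

A: For the energies, unless something else is named, barriers are counted from the minimum at the reactant end of the path and given in electronic energy, in the gas phase, at B3LYP-D3(BJ)/def2-SVP. For the bonds, the bond orders are of Wiberg's kind, in the IAO basis and the charges are IAO charges. The path has a single stage.

B: What the drawing leaves open comes as questions, then. Where does the transition state lie?

A: The transition state lies at 2% of the stretch of the path in which the bonds change.

B: How far has the bond change come at that transition state?

A: Judged by how far the bond change has come at the transition state, 7% (under 40% early, over 60% late), the transition state is early; the per cent of the stretch says where it lies on the way, which is another measure.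

B: How long is C6-O5 at that point, and where does the energy stand?

A: Take C6-O5: the point at 2% of the stretch of the path in which the bonds change has an electronic energy at B3LYP-D3(BJ)/def2-SVP in the gas phase of 22.2 kcal/mol above the minimum at the reactant end of the path, with 2.02 Å for C6-O5 (bond order 0.35).

B: How high is the barrier, and does a second level of theory change the figure?

A: The calculation gives a barrier that comes to 22.2 kcal/mol in electronic energy above the minimum at the reactant end of the path at B3LYP-D3(BJ)/def2-SVP in the gas phase. Beside it stands a barrier that comes to 19.4 kcal/mol in electronic energy above the minimum at the reactant end of the path at ωB97M-V/def2-TZVP//B3LYP-D3(BJ)/def2-SVP in the gas phase.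

B: Keep your eye on C6 and O5 as the path goes on. At what point of the stretch is C6-O5 half changed?

A: C6-O5 is half changed at 40% of the stretch of the path in which the bonds change.

B: Where do C6-O5 and the energy stand beyond that point?

A: Stay with C6-O5: the point at 51% of the stretch of the path in which the bonds change has an electronic energy at B3LYP-D3(BJ)/def2-SVP in the gas phase of 11.2 kcal/mol above the minimum at the reactant end of the path, with 1.75 Å for C6-O5 (bond order 0.68). From the point at 51% of that stretch the energy has 32.7 kcal/mol yet to fall to the minimum at the product end of the path. The calculation finds a -21.5 kcal/mol reaction energy in electronic energy between the minima at the two ends of the path at B3LYP-D3(BJ)/def2-SVP in the gas phase.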